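In `C[N+:8](=[CH2:6])[CH2-:1].FC(F)C[C:9]#[CH:2]>>C[N:8]1[CH2:6][CH:2]=[C:9](CC(F)F)[CH2:1]1`, the bonds to be made and the multiple bonds to be given up all lie among the labelled atoms C1, C2, C6, C9 and N8. One partner is a small neutral molecule with separated formal charges: N8 carries a positive charge and a methyl group, a double bond joins it to the methylene carbon C6, and a single bond joins it to C1, a methylene carbon with a negative charge. The other partner has a carbon-carbon triple bond between C2 and C9. C2 stands at the end of the chain and bears one hydrogen, while C9 bears a methylene group whose neighbouring carbon carries two fluorine atoms. C6 bonds to C2 and C1 bonds to C9, the new bonds C6-C2 and C1-C9 each joining the ends of the charged partner to the ends of the triple bond. C6-N8 drops to a single bond, and C2-C9 becomes a double bond. The new ring has five atoms, and in it N8 bears no formal charge and C1 none either.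

We have computed 39 reactions of this reaction's class ourselves and counted them into a card (the numbers of one class's reactions, counted together); as drawn, each of them is a 1,3-dipolar cycloaddition of an azomethine ylide to an alkyne; they all pair an azomethine ylide with a terminal alkyne; of each the card counts the path that bonds the substituted carbon of the alkyne to an unsubstituted carbon end of the dipole; in all they have 7 to 11 non-hydrogen atoms. Electronic energies throughout, at ωB97M-V/def2-TZVP//B3LYP-D3(BJ)/def2-SVP in the gas phase; barriers are measured from the separated molecules. The card's median barrier is -0.1 kcal/mol, and eight of ten of its barriers lie between -2.4 kcal/mol and 1.9 kcal/mol. Tried on its own members, each left out in turn, the median of the others misses the calculated barrier by 1.7 kcal/mol on the mean; 69% of these estimates lie within two kcal/mol. Left out in its turn, this reaction is given -0.1 kcal/mol. -1.1 kcal/mol is the barrier from this reaction's own calculation. The minus sign means that the saddle point lies below the separated molecules, which first bind to a complex. This barrier lies inside the span in which eight of ten of the card's barriers lie. Estimate and calculation lie 1.0 kcal/mol apart, the estimate too high; on the mean the card errs by 1.7 kcal/mol, so this miss is the smaller. For the two forming bonds the card keeps two counts: one of the shorter and one of the longer in each reaction; at the saddle point, in eight of ten of the card's reactions the shorter forming bond (C1-C9 here) measures between 2.39 Å and 2.53 Å; the card's estimate is 2.51 Å, the calculated length 2.54 Å; in eight of ten of the card's reactions the longer forming bond (C6-C2 here) measures between 2.51 Å and 2.66 Å; the card's estimate is 2.55 Å, the calculated length 2.55 Å.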